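Which bonds does this step make and break, between which atoms, and what does the calculation give for it?

In `Fc1c(F)c(F)c([C:4]#[CH:6])c(F)c1F`, the alkyne carbon C4 bears a pentafluorophenyl group and the alkyne carbon C6 bears a single hydrogen, and this molecule is a terminal alkyne with its ring attached directly to the triple bond. Both ring carbons flanking the point of attachment carry fluorine. The partner `C[BH:8]C` is dimethylborane: boron B8 bears two methyl groups and the hydrogen H8, three partners in all, and it carries no formal charge. The product side is a single molecule, `C[B:8](C)[C:4](c1c(F)c(F)c(F)c(F)c1F)=[CH2:6]`, a substituted alkene that carries a dimethylboryl group. As drawn, from left to right, this step is a hydroboration of an alkyne by a free monomeric borane, boron and hydrogen adding to one side over four centres.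

Two bonds are new on the product side. C4-B8 forms, joining boron to the carbon that carries the ring. C6-H8 forms, and H8 passes from boron to the terminal carbon C6. One bond is gone: B8-H8 breaks. C4-C6 drops from a triple to a double bond. On the product side C4 has three partners, namely the ring, B8 and C6, and it bears no hydrogen. C6 is a methylene end with two hydrogens, the former H8 and the one it already had in the alkyne. B8 has three partners on this side too: the two methyl groups and C4.

A reaction energy is the difference between the separate, relaxed molecules of the two sides; one set of geometries, optimised at B3LYP-D3(BJ)/def2-SVP, serves both levels; electronic energies in the gas phase are used throughout. The reaction energy of this step is -48.0 kcal/mol at B3LYP/def2-SVP, -55.2 kcal/mol at B3LYP-D3(BJ)/def2-SVP: a shift of -7.2 kcal/mol. In this class, with 155 steps counted, the median shift is -5.3 kcal/mol, with eight of ten between -7.7 kcal/mol and -4.1 kcal/mol; this step is among those counted and lies inside that span. On a further step of the class, take 5.3 kcal/mol off its reaction energy at B3LYP/def2-SVP to estimate the one at B3LYP-D3(BJ)/def2-SVP; 2.4 kcal/mol is the margin (how far that span reaches from its median); the margin is on the shift between the two levels alone, not on how accurate either level is. For this step the rule yields -48.0 kcal/mol less 5.3 kcal/mol, that is -53.3 kcal/mol; the calculation at B3LYP-D3(BJ)/def2-SVP has -55.2 kcal/mol; the difference, 1.9 kcal/mol, is inside the margin; without the median shift the two values lie 7.2 kcal/mol apart.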